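The step as drawn, with a selenium group and a methoxymethyl arm on one ring carbon of the reactant, is `CO[CH2:4][C:2]1([Se@:9](C)=[O:3])CCCC1>>CO[CH:4]=[C:2]1CCCC1.C[Se:9][OH:3]`. The step drawn here, read from left to right, is a selenoxide syn elimination. The reactant `CO[CH2:4][C:2]1([Se@:9](C)=[O:3])CCCC1` is built on a cyclopentane ring. C2 is the ring atom that bears both Se9 and C4 besides its two ring neighbours. Se9 carries a methyl group and O3, drawn doubly bound to it, and is drawn with a defined configuration. C4 is a methylene carbon, one of whose two hydrogens is H4, and its remaining bond goes to the methoxy oxygen. H4 passes from C4 to O3: the H4-C4 bond breaks and the H4-O3 bond forms. The C2-Se9 bond breaks in the same step, and C4-C2 rises to a double bond. The product `CO[CH:4]=[C:2]1CCCC1` is an enol ether, with its alkene between the ring carbon C2 and C4, which bears the methoxy group and one hydrogen. In the second product, `C[Se:9][OH:3]`, O3 is singly bound to Se9 and to the former H4. The geometries are those optimised in the gas phase, and a solvent model enters by single-point energies on them; the level is B3LYP-D3(BJ)/def2-SVP throughout, and the kind of energy is electronic; as its zero a barrier has the reactant at its lowest located minimum. This step's barrier stands at 22.5 kcal/mol in a conductor-like polarizable continuum model of acetonitrile and at 22.0 kcal/mol in the SMD (solvation model based on density) continuum model of acetonitrile: a change of -0.5 kcal/mol. With 148 steps of this class counted, the shifts centre on a median of -0.4 kcal/mol, with eight of ten inside -0.7 kcal/mol to -0.1 kcal/mol; this step is not one of the counted; it lies within that span. As for a further step of this class, the estimate of the barrier in the SMD model of acetonitrile is the value in the conductor-like model of acetonitrile less 0.4 kcal/mol; the margin that goes with the estimate is 0.3 kcal/mol, the farthest that the span runs from its median; the margin is on the shift alone, not on how true either model is; the margin of this class is larger than half of its median shift (0.3 kcal/mol against 0.4 kcal/mol): in eight of ten counted steps the barrier shifts the same way, by -0.7 kcal/mol at one end and -0.1 kcal/mol at the other, so the class gives the direction and not the size. For the step at hand, 22.5 kcal/mol less 0.4 kcal/mol gives 22.1 kcal/mol, beside 22.0 kcal/mol computed in the SMD model of acetonitrile, a distance of 0.1 kcal/mol, inside the margin; the barrier in the conductor-like model of acetonitrile, left as it is, lies 0.5 kcal/mol from the value computed in the SMD model of acetonitrile. On the same geometries the more reliable ωB97M-V/def2-TZVP puts this step's gas-phase barrier 10.0 kcal/mol higher than B3LYP-D3(BJ)/def2-SVP does.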